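The methoxymethyl member: `CC(C)/[CH:9]=[S+:8]/[O-:6].COC[C:4](C)=[CH2:7]>>COC[C@:4]1(C)[O:6][S:8][C@@H:9](C(C)C)[CH2:7]1`. The cyclopropyl member: `CC(C)/[CH:9]=[S+:8]/[O-:6].C[C:4](C1CC1)=[CH2:7]>>CC(C)[C@H:9]1[S:8][O:6][C@:4](C)(C2CC2)[CH2:7]1`.

Read from left to right, both reactions drawn here are of one class: each is a 1,3-dipolar cycloaddition of a sulfine (a thiocarbonyl oxide) to an alkene.

The single change between the two is the group on C4: a methoxymethyl group in the methoxymethyl member, a cyclopropyl group in the cyclopropyl member. Everything else in the two drawings is identical, except that the products are drawn with opposite handedness at C4 and C9; the hand drawn is arbitrary, as each reaction gives both mirror images of its product. The sulfine is the same molecule in both: C9 carries an isopropyl group and a hydrogen and is double-bonded to S8, which has the formal positive charge, and S8 is bonded to O6, which has the formal negative charge. Each alkene has a methylene end, C7, double-bonded to C4, and C4 also carries a methyl group next to the varied group.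

For both reactions, the drawing is the same at the reacting atoms, handedness aside. Two bonds form: C9-C7 and O6-C4. C9-S8 drops to a single bond. C7-C4 drops to a single bond. Note for later: the varied group sits directly on C4, an atom that gains a bond.

Each product is a neutral saturated ring of five atoms, running C4, O6, S8, C9, C7 and back to C4. In it, C4 carries the methyl group and the varied group, and C9 keeps the isopropyl group.

The numbers compared are electronic energies at B3LYP-D3(BJ)/def2-SVP; gaps of 1.0 kcal/mol or less are left uncalled; the energies in both media rest on the geometries optimised in the gas phase; the zero of both barriers is the separated molecules.

For the methoxymethyl member the barrier in the gas phase is 5.9 kcal/mol, for the cyclopropyl member it is 6.0 kcal/mol, a gap of 0.1 kcal/mol: too close to call.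

The barriers in a conductor-like polarizable continuum model of acetonitrile are 8.4 kcal/mol for the methoxymethyl member and 7.1 kcal/mol for the cyclopropyl member; between the two lies a gap of 1.3 kcal/mol, the cyclopropyl member being the lower.

Going from the gas phase to the conductor-like model of acetonitrile, the barrier of the methoxymethyl member moves by +2.5 kcal/mol, that of the cyclopropyl member by +1.1 kcal/mol; the cyclopropyl member's barrier less the methoxymethyl member's makes a gap of +0.1 kcal/mol before the change and of -1.3 kcal/mol after, a move of 1.4 kcal/mol.

For the 436 pairs counted in this class, which 356 reactions make up, a gap moves by 0.7 kcal/mol in the median where a barrier moves by 2.2 kcal/mol (sizes alone), and by 1.1 kcal/mol or less in eight pairs of ten; 297 of the pairs have a gap that is called in the gas phase: in the conductor-like model of acetonitrile the order is kept in 252 of these, turned round in none and too close to call in 45; the count takes in this pair too.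

With a further pair of the class in view, the estimate of the gap in the conductor-like model of acetonitrile is the gap in the gas phase, to within 1.1 kcal/mol in eight cases of ten; a barrier by itself moves by 2.2 kcal/mol in the median, at least twice as far as a gap (0.7 kcal/mol); these numbers leave aside how near the continuum model comes to the truth.

Here the gap moves by 1.4 kcal/mol, which is beyond the allowance of 1.1 kcal/mol; too close to call in the gas phase, the pair's order is called in the conductor-like model of acetonitrile: the cyclopropyl member has the lower barrier.

How often such an estimate holds was counted on some computed cases of the class; for further cases it may hold less often.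

The def2-SVP basis is too small for the bonds of oxidised sulfur. The gas-phase barriers are better taken from ωB97M-V/def2-TZVP, which on the same geometries gives 17.5 kcal/mol for the methoxymethyl member and 16.5 kcal/mol for the cyclopropyl member.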